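Take the first look with me: `C[C:1](/[C:9](N)=[CH:5]\N)=[C:3](/C)N>>C[C:1]1=[C:9](N)[CH:5](N)[C:3]1(C)N`. The forecaster thought of one thing at once: a conjugated diene that would close between its two ends.

What can you read off the drawing yourself? On the left, a chain of four carbons runs from C3 through C1 and C9 to C5. C3 carries a methyl group and an amino group, C1 carries a methyl group, and C9 and C5 carry an amino group each. On the right, those four carbons form a ring of four atoms. So C3-C5 forms, C1-C3 drops to a single bond, C9-C5 drops to a single bond, and C9-C1 rises to a double bond. No bond breaks.

What does that closure cost? The forecaster reasoned that C3 and C5 would become saturated centres and that the amino groups on them would lose their conjugation. It reasoned that the amino group on C9 would be the only one left on a double bond. The forecaster expected the new four-membered ring to add to the bill. It concluded that the closure would be uphill. From there the forecaster argued that an uphill step should have a saddle point resembling the product, with the new bond already advanced. The transition state was therefore expected to be late.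

And the height of the barrier? The forecaster reasoned that the closure of a plain diene would already be costly, and that the conjugation given up here would push the barrier somewhat higher still. It guessed one figure for that barrier. It also guessed one figure for the C3-C5 distance at the saddle point.

Now turn to the calculation, and begin with the ground rule for its energies: unless something else is named, an energy here is an electronic energy at ωB97M-V/def2-TZVP on geometries from B3LYP-D3(BJ)/def2-SVP in the gas phase, and a barrier is counted from the minimum at the reactant end of the path. How many stages are there on the way across? The path has a single stage.

So how high is the climb? The calculation arrives at a barrier in electronic energy above the minimum at the reactant end of the path at ωB97M-V/def2-TZVP//B3LYP-D3(BJ)/def2-SVP in the gas phase that comes to 41.2 kcal/mol. The blind forecast of 42.0 kcal/mol for the barrier in electronic energy above the minimum at the reactant end of the path at ωB97M-V/def2-TZVP//B3LYP-D3(BJ)/def2-SVP in the gas phase was 0.8 kcal/mol too high, which counts as a hit. And the two ends of the path? Between them the calculation places a reaction energy in electronic energy between the minima at the two ends of the path at ωB97M-V/def2-TZVP//B3LYP-D3(BJ)/def2-SVP in the gas phase that comes to 5.3 kcal/mol.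

Next, the bond that closes the ring. The optimised structure has C3-C5 at 2.25 Å at the transition state. The forecast of 2.12 Å for C3-C5 was 0.13 Å too short, which counts as a hit. Where does that distance finish? The path ends with C3-C5 at 1.59 Å at the product end of the path.

To follow the electrons, you need a yardstick: the charges are IAO charges and the bond orders are of Wiberg's kind, in the IAO basis, at B3LYP-D3(BJ)/def2-SVP. Look at the two carbons that are joining. One of them shows a charge of -0.11 e on C5 at the reactant end of the path, and then a charge of -0.12 e on C5 at the transition state. The other shows a charge of 0.11 e on C3 at the reactant end of the path, and then a charge of 0.14 e on C3 at the transition state.

How far has each bond come? The ring-closing bond has a C3-C5 bond order of 0.41, and C3-C5 has covered 42% of the way to its product bond order. The three bonds of the old diene chain show a C9-C5 bond order of 1.24, a C9-C1 bond order of 1.44 and a C1-C3 bond order of 1.22.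

Where, then, does the saddle point sit along the path? The blind forecast that the transition state would be late does not hold: the saddle point is central.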